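Which bonds are new and which are gone in the step `[CH:5]#[N+:4][CH2-:1].COC(=O)[C:3]#[C:6]C(F)(F)F>>COC(=O)[C:3]1=[C:6](C(F)(F)F)[CH2:1][N:4]=[CH:5]1`, and where does this step stand in its class?

In the nitrile ylide `[CH:5]#[N+:4][CH2-:1]`, C5 bears one hydrogen and C1 is a methylene end, with N4 between them. The alkyne `COC(=O)[C:3]#[C:6]C(F)(F)F` bears an ester group on C3 and a trifluoromethyl group on C6.

The step drawn here, read from left to right, is a 1,3-dipolar cycloaddition of a nitrile ylide to an alkyne.

As drawn, N4 carries a positive formal charge and C1 a negative one, and the nitrogen of the ylide is triply bonded to C5. The product `COC(=O)[C:3]1=[C:6](C(F)(F)F)[CH2:1][N:4]=[CH:5]1` is a neutral five-membered ring of four carbons and one nitrogen. Its ring is made up of the three carbon and nitrogen atoms of the ylide and the two carbons of the alkyne's triple bond. On the product side two bonds are new: C5-C3 forms and C1-C6 forms. Each of them joins an end of the ylide to a carbon of the alkyne. No bond is gone outright. C3-C6, triple in the alkyne, drops to a double bond, and the nitrogen-carbon triple bond of the ylide is a double bond in the product. The formal charges of the ylide have no counterpart in the product, where every atom is drawn neutral.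

The energies are electronic, in the gas phase; each reaction energy is taken between the separate, relaxed molecules of the two sides; one set of geometries, optimised at B3LYP-D3(BJ)/def2-SVP, serves both levels. This step's reaction energy reads -101.7 kcal/mol at B3LYP-D3(BJ)/def2-SVP and -104.9 kcal/mol at ωB97M-V/def2-TZVP, a shift of -3.2 kcal/mol. Within the class, over 296 counted steps, the median shift is -2.9 kcal/mol and eight of ten fall between -4.5 kcal/mol and -2.2 kcal/mol; this step, one of those counted, lies inside that span. Given a further step of the class, its reaction energy at B3LYP-D3(BJ)/def2-SVP less 2.9 kcal/mol stands for the one at ωB97M-V/def2-TZVP, usually to within 1.6 kcal/mol, that span's farthest reach from its median; such a margin covers the move from one level to the other and says nothing of the error left at the second. This step by the rule: -101.7 kcal/mol less 2.9 kcal/mol comes to -104.6 kcal/mol; the value computed at ωB97M-V/def2-TZVP is -104.9 kcal/mol, 0.3 kcal/mol away, inside the margin.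

How often such an estimate holds was counted on some computed cases of the class; for further cases it may hold less often.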